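In `C[S@:7](=O)[O:9][CH2:3][C:8]#[C:5]c1ncco1>>C[S@:7](=O)(=[O:9])[C:5](c1ncco1)=[C:8]=[CH2:3]`, you have to make C5-S7 and you have to break C3-O9. As drawn, from left to right, this step is a [2,3] rearrangement of a propargyl sulfinate to an allenyl sulfone. Read the left side with me. S7 carries a methyl group and an oxygen drawn double, and its other oxygen, O9, links it to the methylene carbon C3. C3 sits on C8, and C8 is triple-bonded to C5, which bears the five-membered ring. And the right side? S7 is now attached to C5. C8-C3 rises to a double bond. O9-S7 rises to a double bond. C5-C8 is drawn triple on the left and double on the right. Follow the chain S7, O9, C3, C8, C5 and you have the five atoms that form the ring of the transition state.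

So what do you want to ask? How high does the saddle point stand over the reactant? From which point do you count? What becomes of the number at other levels? And where does the step end up?

You need a convention for all of this: energies are given in electronic energy at ωB97M-V/def2-TZVP//B3LYP-D3(BJ)/def2-SVP in the gas phase and a barrier is counted from the reactant at its lowest located minimum, unless something else is named. For this saddle point, that brings you to a 25.3 kcal/mol barrier at ωB97M-V/def2-TZVP//B3LYP-D3(BJ)/def2-SVP in the gas phase, in electronic energy, above the reactant at its lowest located minimum.

Is there another place to begin the count? Yes: the minimum that the path itself reaches at its reactant end. Begin at that minimum and you have a 23.1 kcal/mol barrier at ωB97M-V/def2-TZVP//B3LYP-D3(BJ)/def2-SVP in the gas phase, in electronic energy, above the minimum at the reactant end of the path.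

Now the level of theory. Same geometries, other levels: what do you get? Keeping the structures of the saddle point and of the minima on both sides as B3LYP-D3(BJ)/def2-SVP gave them, the barrier in electronic energy above the reactant at its lowest located minimum in the gas phase is 30.1 kcal/mol at B3LYP-D3(BJ)/def2-SVP, 30.7 kcal/mol at B3LYP/6-31G(d), 30.9 kcal/mol at M06-2X/6-31G(d), 30.7 kcal/mol at ωB97X-D/def2-SVP and 25.3 kcal/mol at ωB97M-V/def2-TZVP. Set each one against the geometry's own level. To start, in electronic energy in the gas phase, the change from B3LYP-D3(BJ)/def2-SVP to B3LYP/6-31G(d)//B3LYP-D3(BJ)/def2-SVP moves the barrier, counted from the reactant at its lowest located minimum, by 0.6 kcal/mol: the two values count as about the same. Then, in electronic energy in the gas phase, the change from B3LYP-D3(BJ)/def2-SVP to M06-2X/6-31G(d)//B3LYP-D3(BJ)/def2-SVP moves the barrier, counted from the reactant at its lowest located minimum, by 0.8 kcal/mol: the two values count as about the same. And then, in electronic energy in the gas phase, the change from B3LYP-D3(BJ)/def2-SVP to ωB97X-D/def2-SVP//B3LYP-D3(BJ)/def2-SVP moves the barrier, counted from the reactant at its lowest located minimum, by 0.6 kcal/mol: the two values count as about the same.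

Where does the step lead? The step shows a -15.6 kcal/mol reaction energy at ωB97M-V/def2-TZVP//B3LYP-D3(BJ)/def2-SVP in the gas phase, in electronic energy, between the minima at the two ends of the path. You also get a -2.1 kcal/mol reaction energy at B3LYP-D3(BJ)/def2-SVP in the gas phase, in electronic energy, between the minima at the two ends of the path.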